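`O=[S@:6](c1cccc(Cl)c1)[O:3][CH2:9][CH:5]=[CH2:1]>>O=[S:6](c1cccc(Cl)c1)([CH2:1][CH:5]=[CH2:9])=[O:3]`

`COC(=O)c1ccc([S@@:6](=O)[O:3][CH2:9][CH:5]=[CH2:1])cc1>>COC(=O)c1ccc([S:6](=O)([CH2:1][CH:5]=[CH2:9])=[O:3])cc1`

The two reactions shown share their class: either one, taken from left to right as drawn, is a [2,3] rearrangement of an allyl sulfinate to an allyl sulfone.

In both reactions the same five atoms carry the change: S6, O3, C9, C5 and C1. On the left-hand side of each stands an allyl sulfinate: S6 bears an aryl ring, a doubly bonded oxygen and the singly bonded O3; O3 is joined to the methylene carbon C9, C9 to C5, and C5 by a double bond to the terminal carbon C1. On the right-hand side of each stands an allyl sulfone: S6 bears the aryl ring and two doubly bonded oxygens, one of them O3, and C1 is a methylene carbon attached to S6, with C5 doubly bonded to the terminal carbon C9. The new bond is C1-S6, and C9-O3 is lost. C5-C9 rises to a double bond, C1-C5 drops to a single bond, and O3-S6 rises to a double bond. The group changed from one member to the other is the aryl ring, which sits directly on S6, an atom whose bonds change, on both sides of each reaction. In the 3-chlorophenyl member that ring carries a chlorine atom meta to the ring carbon attached to S6; in the 4-(methoxycarbonyl)phenyl member it carries a methyl ester group para to that carbon. Each of these substituents stands further off, separated from S6 by ring carbons, on the left-hand and on the right-hand side alike.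

Gas phase and electronic energy are common to the four reaction energies; one definition serves both members: right-hand side less left-hand side, taken between the reactant and the product, each at its lowest located minimum; the same structures, those optimised at B3LYP-D3(BJ)/def2-SVP, are used at both levels; which member has the lower, that is the more negative, reaction energy is said only for differences above 1.0 kcal/mol. At B3LYP-D3(BJ)/def2-SVP, 4.7 kcal/mol is computed as the reaction energy of the 3-chlorophenyl member, 2.5 kcal/mol as that of the 4-(methoxycarbonyl)phenyl member; the difference comes to 2.2 kcal/mol, and the lower value belongs to the 4-(methoxycarbonyl)phenyl member. The 3-chlorophenyl member's reaction energy at B3LYP-D3(BJ)/def2-TZVP amounts to -9.7 kcal/mol, the 4-(methoxycarbonyl)phenyl member's to -11.5 kcal/mol; the 4-(methoxycarbonyl)phenyl member's reaction energy is the lower of the two, by 1.8 kcal/mol. Run the 4-(methoxycarbonyl)phenyl member's reaction forwards and the 3-chlorophenyl member's backwards, on paper: the energy of that exchange is the 4-(methoxycarbonyl)phenyl member's reaction energy less the 3-chlorophenyl member's. The shifts from B3LYP-D3(BJ)/def2-SVP to B3LYP-D3(BJ)/def2-TZVP are -14.4 kcal/mol (the 3-chlorophenyl member) and -14.0 kcal/mol (the 4-(methoxycarbonyl)phenyl member): the difference goes from -2.2 kcal/mol to -1.8 kcal/mol, a change of 0.4 kcal/mol. From 66 reactions of this class 98 pairs were formed and counted: by size, reaction energies shift by 14.0 kcal/mol in the median and differences change by 0.4 kcal/mol; eight in ten differences change by no more than 0.8 kcal/mol; for the 62 pairs that can be ranked at B3LYP-D3(BJ)/def2-SVP, the ranking at B3LYP-D3(BJ)/def2-TZVP is the same in 54, reversed in none and too close to call in 8; this pair was itself counted for the class. Given a further pair from this class, no correction is applied: the difference at B3LYP-D3(BJ)/def2-SVP is taken over at B3LYP-D3(BJ)/def2-TZVP, and eight times out of ten that misses by 0.8 kcal/mol or less; the lower member stays the lower in 54 of 62 pairs that can be ranked; for a single reaction energy the median shift is 14.0 kcal/mol: at least twice a difference's 0.4 kcal/mol; what is measured is the change of level, not the error of either level. This pair's own difference changes by 0.4 kcal/mol between the two settings, within the rule's 0.8 kcal/mol; the 4-(methoxycarbonyl)phenyl member stays the lower member, at B3LYP-D3(BJ)/def2-SVP and at B3LYP-D3(BJ)/def2-TZVP.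

How often such an estimate holds was counted on some computed cases of the class; for further cases it may hold less often.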